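At the reactant end of the path every bond still stands as drawn. Two molecules are present: `[BH3-][NH3+]`, with its reacting atoms labelled as `[BH3-:1][NH3+:9]`, and `COCCC=O`, labelled as `COCC[CH:7]=[O:6]`. In the amine borane, boron B1 and nitrogen N9 each carry three hydrogens, with a formal negative charge on boron and a formal positive charge on nitrogen. Among these hydrogens are H1 on B1 and H9 on N9. In the aldehyde, a methoxy group is joined through two methylene groups to the carbonyl carbon C7, which carries one hydrogen and holds a double bond to O6.

The products as drawn are `[BH2:1][NH2:9]` and `COCC[CH2:7][OH:6]`. In the first of these, boron and nitrogen each keep two hydrogens and carry no formal charge. In the second, C7 carries two hydrogens and O6 carries one. The step drawn here, read from left to right, is a transfer of two hydrogens from an amine borane to a carbonyl group. Two bonds form, H9-O6 and H1-C7. Two bonds break, H9-N9 and B1-H1. C7-O6 drops to a single bond. H9 passes from N9 to O6, and H1 passes from B1 to C7.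

The drawn equation leaves open how these changes are spread along the path. Does the path pass through an intermediate, or does it run as a single stretch from one end to the other? In the calculation, the path runs in one stage.

Where, then, does the transition state lie among these bond changes? Charges are IAO charges and bond orders are Wiberg bond orders in the IAO basis. On this path, the transition state lies at 42% of the stretch of the path in which the bonds change, and judged by how far the bond changes have come, the transition state is early.

What do the atoms look like at that point, and how high does it stand? Energies are given in electronic energy at B3LYP-D3(BJ)/def2-SVP in the gas phase, unless something else is named, and a barrier is counted from the complex of the two partners. The bonds to look at now are the two at H9, namely H9-N9 and H9-O6, and the two at H1, namely B1-H1 and H1-C7. 42% into the stretch of the path in which the bonds change, the electronic energy at B3LYP-D3(BJ)/def2-SVP in the gas phase stands at 11.7 kcal/mol above the complex of the two partners; H9-O6 is 1.32 Å long (bond order 0.32), H1-C7 is 1.42 Å long (0.40), H9-N9 is 1.17 Å long (0.57), B1-H1 is 1.36 Å long (0.54). For the height of the saddle point the calculation finds a barrier in electronic energy above the complex of the two partners at B3LYP-D3(BJ)/def2-SVP in the gas phase that comes to 11.7 kcal/mol. Beside it stands a barrier in electronic energy above the complex of the two partners at ωB97M-V/def2-TZVP//B3LYP-D3(BJ)/def2-SVP in the gas phase that comes to 14.6 kcal/mol.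

How do the two bonds at each hydrogen compare at the transition state? Take H9 to begin with. H9-O6 and H9-N9 are about equally far along at the transition state. Now the other hydrogen, H1: at the transition state, B1-H1 and H1-C7 are about equally far along.

At what point of the stretch does each bond reach the middle of its change? For the two bonds that form, H9-O6 reaches half of its change at 47% of the stretch of the path in which the bonds change, and H1-C7 reaches half of its change at 45% of that stretch. For the two bonds that break, H9-N9 reaches half of its change at 48% of that stretch, and B1-H1 reaches half of its change at 44% of that stretch.

What is there to see beyond the saddle point? The same four bonds remain the ones to look at, with H9 and H1 now to be read against O6 and C7 on one hand and N9 and B1 on the other. 73% into the stretch of the path in which the bonds change, the electronic energy at B3LYP-D3(BJ)/def2-SVP in the gas phase stands at 4.5 kcal/mol below the complex of the two partners; H9-O6 is 0.98 Å long (bond order 0.75), H1-C7 is 1.13 Å long (0.81), H9-N9 is 1.67 Å long (0.13), B1-H1 is 1.71 Å long (0.13). The point at 73% of that stretch is not the path's end: its energy stands 9.0 kcal/mol above the minimum at the product end of the path. The step has a reaction energy in electronic energy between the minima at the two ends of the path at B3LYP-D3(BJ)/def2-SVP in the gas phase that comes to -13.5 kcal/mol.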